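`C[O:6][C:9][CH2:2]c1ccccc1Cl`

What does this carbene become, and which bonds are new on the other side of the arrow?

Start from the drawing, where a methoxy group sits on C9 and a chlorophenyl ring sits on C2: `C[O:6][C:9][CH2:2]c1ccccc1Cl>>C[O:6]/[CH:9]=[CH:2]/c1ccccc1Cl`. As drawn, from left to right, this step is a 1,2-shift of hydrogen in a singlet carbene.

The reactant is a carbene whose divalent carbon is C9, with O6 as the oxygen of the methoxy group. Both hydrogens of the chain stand on C2, H2 among them, so C2 is a methylene carbon. The ring carries its chlorine on the position next to the point of attachment. The product is an enol ether, an isomer of the reactant with the same atoms in a new arrangement. On the product side H2-C9 is a new bond, and H2-C2 is gone. C2-C9 rises to a double bond. C9 has two neighbours on the left and three on the right, while C2 has four on the left and three on the right. The drawing sets the methoxy group and the ring trans across the new double bond, and C2 keeps one hydrogen.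

Each reaction energy is the difference between the reactant and the product, each at its lowest located minimum: what the product side has, less what the reactant side has; the class is one in which one molecule becomes another; everything here is at B3LYP-D3(BJ)/def2-SVP in the gas phase, the geometries and harmonic frequencies too. A correction of +1.9 kcal/mol leads from this step's reaction energy of -54.1 kcal/mol in electronic energy to -52.2 kcal/mol with zero-point energy. Zero-point energy is what vibrations hold even at absolute zero; no molecule is gained or lost here, so the correction reflects stiffer or softer vibrations, not more or fewer of them. Class aside, over 14,077 computed steps in which one molecule becomes another, none larger than 26 non-hydrogen atoms, the corrections centre on a median of 0.0 kcal/mol, with four in five between -0.9 kcal/mol and +1.8 kcal/mol; where no class is known, nothing is added to the electronic reaction energy; keep a margin of 1.8 kcal/mol. Counting this class alone, 117 steps give a median correction of +1.6 kcal/mol, four in five between +0.8 kcal/mol and +2.0 kcal/mol; the step told here stands inside that range. The class's rule gives a further step's reaction energy with zero-point energy as its electronic reaction energy plus 1.6 kcal/mol, give or take 0.8 kcal/mol, that range's farthest reach from its median; neither margin says how accurate a reaction energy is at this level: each measures the spread of the correction. On this step the coarser rule adds nothing: -54.1 kcal/mol against -52.2 kcal/mol computed, 1.9 kcal/mol apart, outside the coarser rule's margin of 1.8 kcal/mol. The class's rule yields -54.1 kcal/mol plus 1.6 kcal/mol, that is -52.5 kcal/mol, and leaves 0.3 kcal/mol to the computed -52.2 kcal/mol: inside the class's margin of 0.8 kcal/mol; here the class's rule comes nearer.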